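`C[C:2](=[O:4])[NH:8][CH:3]=O`

Notes to self, formyl shift. The ring in which the bonds change is C2, O4, C3 and N8: at the saddle point these reacting atoms form a ring of four. Everything else is a spectator, namely the methyl group on C2, the hydrogen on N8 and the formyl oxygen on C3.

Starting structure is `CC(=O)NC=O`, with labels `C[C:2](=[O:4])[NH:8][CH:3]=O`. N8 sits between two carbonyl carbons, C2 and C3. O4 is the carbonyl oxygen on C2. In the product `[H]/[N:8]=[C:2](\C)[O:4][CH:3]=O` the formyl carbon C3 hangs on O4. Reading the two drawings side by side: O4-C3 forms and N8-C3 breaks. C2-N8 rises to a double bond and C2-O4 drops to a single bond. N8 keeps its hydrogen throughout. Whole step: `C[C:2](=[O:4])[NH:8][CH:3]=O>>[H]/[N:8]=[C:2](\C)[O:4][CH:3]=O`.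

Saddle point and both minima were optimised at B3LYP-D3(BJ)/def2-SVP; the other levels are single points on those structures. Convention for these notes: what follows is electronic energy at B3LYP-D3(BJ)/def2-SVP in the gas phase wherever nothing else is named, with each barrier counted from the minimum at the reactant end of the path.

Questions to keep in mind. How high is the barrier at the level of the optimisation? What do the other two levels give for it? And what do they give for the reaction energy?

Barriers: with the saddle point and the minima on both sides kept as optimised at B3LYP-D3(BJ)/def2-SVP, the barrier in electronic energy above the minimum at the reactant end of the path in the gas phase comes to 43.4 kcal/mol at B3LYP-D3(BJ)/def2-SVP, 43.1 kcal/mol at B3LYP/def2-SVP and 41.0 kcal/mol at ωB97M-V/def2-TZVP.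

Reaction energies, same order of levels. The geometry's own level yields a 20.6 kcal/mol reaction energy in electronic energy between the minima at the two ends of the path at B3LYP-D3(BJ)/def2-SVP in the gas phase. Next comes a 20.4 kcal/mol reaction energy in electronic energy between the minima at the two ends of the path at B3LYP/def2-SVP//B3LYP-D3(BJ)/def2-SVP in the gas phase. The third level returns a 17.8 kcal/mol reaction energy in electronic energy between the minima at the two ends of the path at ωB97M-V/def2-TZVP//B3LYP-D3(BJ)/def2-SVP in the gas phase.

Now the shifts of the barrier against the geometry's own level. Going from B3LYP-D3(BJ)/def2-SVP to B3LYP/def2-SVP//B3LYP-D3(BJ)/def2-SVP, in electronic energy in the gas phase, moves the barrier, counted from the minimum at the reactant end of the path, by 0.3 kcal/mol, which counts as about the same. Going from B3LYP-D3(BJ)/def2-SVP to ωB97M-V/def2-TZVP//B3LYP-D3(BJ)/def2-SVP, in electronic energy in the gas phase, lowers the barrier, counted from the minimum at the reactant end of the path, by 2.4 kcal/mol.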